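`COC[c:2]1nc[cH:3][n:7][n:8]1.CO[C:5]#[CH:6]`

Let us write up the step and mark the bonds at stake, C2-C5, C3-C6, C2-N8 and N7-C3: `COC[c:2]1nc[cH:3][n:7][n:8]1.CO[C:5]#[CH:6]>>COC[c:2]1nc[cH:3][cH:6][c:5]1OC.[N:7]#[N:8]`. C2-C5 and C3-C6 form, while C2-N8 and N7-C3 break. As drawn, from left to right, this step is a Diels-Alder reaction of a triazine or pyridazine with an alkyne in which dinitrogen leaves in the same kinetic step. From the saddle point the path followed at this level leads down to the aromatic ring and dinitrogen and passes the bicyclic adduct's geometry without stopping at a minimum. Partner A is `COC[c:2]1nc[cH:3][n:7][n:8]1`, which bears C2, C3, N7 and N8, and partner B is `[CH:6]#[C:5]OC`, which bears C5 and C6.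

Partner A is a six-membered ring. N7 and N8 sit side by side in that ring, and they leave as dinitrogen. C2 carries the methoxymethyl group and C5 the methoxy group, while C3 and C6 each carry one hydrogen. So the two substituted carbons meet each other, and so do the two carbons bearing hydrogen.

That leaves us with questions on the board. Do the two new bonds grow at one pace? Do the two ring bonds to nitrogen go at one pace? Which partner gives electrons? How high is the climb, and where does the step end?

We begin at the saddle point, which has a single imaginary frequency of 496i cm-1. How long are the four bonds there? The optimised structure has 2.25 Å for C2-C5 and 2.15 Å for C3-C6 and 1.39 Å for C2-N8 and 1.38 Å for N7-C3 at the transition state. For comparison we have C2-N8 at 1.33 Å at the reactant end of the path and N7-C3 at 1.33 Å.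

To say how far each bond has come we need a yardstick: charges are IAO charges and bond orders are Wiberg bond orders in the IAO basis, at B3LYP-D3(BJ)/def2-SVP. Of the two new bonds, C2-C5 has made 22% of its change in bond order at the transition state, and C3-C6 has made 25% of its change in bond order. C3-C6 and C2-C5 are about equally far along at the transition state. On the nitrogen side, C2-N8 has made 15% of its change in bond order at the transition state, and N7-C3 has made 15% of its change in bond order. Along the path N7-C3 and C2-N8 change together. Now the sequence along the path: along the path C2-C5 changes before C2-N8, and along the path N7-C3 lags behind C3-C6. Where does that place the saddle point? On average the four forming and breaking bonds stand at 19% of their change in bond order at the transition state, and this is an early transition state. The path runs in two stages through a single transition state, with no minimum between them.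

Which partner gives electrons? Partner B has given up 0.03 e of charge at the transition state, and partner A has taken up 0.03 e of charge at the transition state. On the orbital side, the gap from the HOMO of partner B to the LUMO of partner A at B3LYP-D3(BJ)/def2-SVP, 4.4 eV, is smaller than the gap from the HOMO of partner A to the LUMO of partner B at B3LYP-D3(BJ)/def2-SVP, 7.9 eV.

Now the energy. Energies are given in electronic energy at ωB97X-D/def2-SVP//B3LYP-D3(BJ)/def2-SVP in the gas phase and a barrier is counted from the complex of the two partners, unless something else is named. For the climb, the calculation gives a barrier that comes to 30.2 kcal/mol in electronic energy above the complex of the two partners at ωB97X-D/def2-SVP//B3LYP-D3(BJ)/def2-SVP in the gas phase. What does it cost to bend each partner into shape? The electronic distortion energy of partner B at B3LYP-D3(BJ)/def2-SVP in the gas phase, 13.9 kcal/mol, is smaller than that of partner A, 19.6 kcal/mol. And where does the step end? The whole step comes to a reaction energy of -104.0 kcal/mol in electronic energy between the minima at the two ends of the path at ωB97X-D/def2-SVP//B3LYP-D3(BJ)/def2-SVP in the gas phase.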